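Start with the bonds, and read them off the reaction as drawn, `CO[C:5]1=[N:1][C@H:6](OC(C)=O)[CH2:9]1>>CO[C:5](/[N:1]=[CH:6]/OC(C)=O)=[CH2:9]`: C9-C6 breaks, C9-C5 rises to a double bond, N1-C6 rises to a double bond, and C5-N1 drops to a single bond. As drawn, from left to right, this step is a four-electron ring opening of a 1-azetine. The ring of the reactant has four atoms as drawn, and the product `[CH2:9]=[C:5](/[N:1]=[CH:6]/OC(C)=O)OC` has no ring at all. The methoxy group stands on C5 and the acetoxy group on C6.

So what do you want to know? How high is the saddle point between these two structures? Does the number stay put as you move from one kind of energy to the next? From which minimum do you count it? And where does the path end?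

You need a convention before any number: unless something else is named, an energy here is an electronic energy at ωB97M-V/def2-TZVP on geometries from B3LYP-D3(BJ)/def2-SVP in the gas phase, and a barrier is counted from the reactant at its lowest located minimum. For the bare electronic energy, the calculation gives a 33.5 kcal/mol barrier in electronic energy above the reactant at its lowest located minimum at ωB97M-V/def2-TZVP//B3LYP-D3(BJ)/def2-SVP in the gas phase. Next comes a 31.5 kcal/mol barrier in electronic energy with zero-point energy above the reactant at its lowest located minimum at ωB97M-V/def2-TZVP//B3LYP-D3(BJ)/def2-SVP in the gas phase. Take enthalpy, and you have a 31.6 kcal/mol barrier in enthalpy above the reactant at its lowest located minimum at ωB97M-V/def2-TZVP//B3LYP-D3(BJ)/def2-SVP in the gas phase. Free energy is the next kind, and this saddle point carries a 31.6 kcal/mol barrier in free energy (harmonic, 1 atm) above the reactant at its lowest located minimum at ωB97M-V/def2-TZVP//B3LYP-D3(BJ)/def2-SVP in the gas phase.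

What about the soft vibrations? The treatment of low modes after Grimme gives each vibration an entropy between that of a harmonic oscillator and that of a free rotor, nearer the rotor the softer the vibration, while zero-point energy and enthalpy stay harmonic. With that treatment you get a 31.6 kcal/mol barrier in free energy (low modes after Grimme, 1 atm) above the reactant at its lowest located minimum at ωB97M-V/def2-TZVP//B3LYP-D3(BJ)/def2-SVP in the gas phase.

Now move the standard state. The harmonic treatment then gives a 31.6 kcal/mol barrier in free energy (harmonic, 1 M) above the reactant at its lowest located minimum at ωB97M-V/def2-TZVP//B3LYP-D3(BJ)/def2-SVP in the gas phase. The treatment of low modes gives a 31.6 kcal/mol barrier in free energy (low modes after Grimme, 1 M) above the reactant at its lowest located minimum at ωB97M-V/def2-TZVP//B3LYP-D3(BJ)/def2-SVP in the gas phase.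

From where is all this counted? So far you have counted from the reactant at its lowest located minimum. The minimum at the reactant end of the path is a starting point of its own, and it carries a 33.5 kcal/mol barrier in electronic energy above the minimum at the reactant end of the path at ωB97M-V/def2-TZVP//B3LYP-D3(BJ)/def2-SVP in the gas phase.

Where does the step lead? The path ends with a reaction energy in electronic energy between the minima at the two ends of the path at B3LYP-D3(BJ)/def2-SVP in the gas phase that comes to 0.3 kcal/mol. It also ends with a reaction energy in electronic energy between the minima at the two ends of the path at ωB97M-V/def2-TZVP//B3LYP-D3(BJ)/def2-SVP in the gas phase that comes to 5.8 kcal/mol.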